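I start with what is drawn. The diene `C/[CH:7]=[CH:8]/[CH:4]=[CH:6]/OC` has a methoxy group on C6 and a methyl group on C7, its two ends. In the other member the diene is `C/[CH:7]=[CH:8]/[CH:4]=[CH:6]/Cl`: a chloro group stands on C6, and the methyl group stays on C7. The partner in both is `[CH2:3]=[CH:2]C#N`, with the cyano group on C2. Which bonds must change? C7-C3 forms. C6-C2 forms. C8-C4 rises to a double bond. C4-C6 drops to a single bond. C7-C8 drops to a single bond. C3-C2 drops to a single bond. I fix the one change: it stands right on C6, an atom that gains a bond.

What should the swap do? From the structures one would expect the oxygen lone pair of the methoxy group to feed into the diene. That should raise the occupied frontier orbital and shrink its gap to the empty orbital of the partner. The forecaster reasoned that the inductive pull of the chloro group would largely cancel its weak lone-pair donation. The forecaster concluded that the methoxy member would have the lower barrier, and it guessed a size for the gap.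

The level is ωB97M-V/def2-TZVP//B3LYP-D3(BJ)/def2-SVP in the gas phase and the energies are given in electronic energy, unless something else is named; a barrier is counted from the separated molecules. On the direction, the blind forecast that the methoxy member would have the lower barrier holds: the barrier in electronic energy above the separated molecules at ωB97M-V/def2-TZVP//B3LYP-D3(BJ)/def2-SVP in the gas phase for the methoxy member, 17.0 kcal/mol, is lower than that for the chloro member, 19.4 kcal/mol. The blind forecast of 4.0 kcal/mol for the gap by which the methoxy member would lie below the other, both barriers taken in electronic energy above the separated molecules at ωB97M-V/def2-TZVP//B3LYP-D3(BJ)/def2-SVP in the gas phase, came out 1.6 kcal/mol too large, which counts as a hit. Going from the methoxy member to the chloro member, the barrier in electronic energy above the separated molecules at ωB97M-V/def2-TZVP//B3LYP-D3(BJ)/def2-SVP in the gas phase of the chloro member lies 2.4 kcal/mol above that of the methoxy member.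

Now the transition states. The group I changed stands on C6. The bond to ask about next is C6-C2. C6-C2 at the transition state of the chloro member, 2.38 Å, is shorter than that bond at the transition state of the methoxy member, 2.49 Å. Now the bond at the methyl end, C7-C3. C7-C3 at the transition state of the chloro member, 2.12 Å, is longer than that bond at the transition state of the methoxy member, 2.03 Å. Inside each member I compare the two bonds. C7-C3 at the transition state of the methoxy member, 2.03 Å, is shorter than C6-C2, 2.49 Å. C6-C2 at the transition state of the chloro member, 2.38 Å, is longer than C7-C3, 2.12 Å.

How far have the bonds come? The bond orders are of Wiberg's kind, in the IAO basis, at B3LYP-D3(BJ)/def2-SVP. C7-C3 is further along than C6-C2 at the transition state of the methoxy member. The mean share of their change in bond order that the two forming bonds have made at the transition state of the methoxy member, 37%, and that at the transition state of the chloro member, 36%, are about the same. The transition state is early in both members. How evenly do the two forming bonds change? The synchronicity at the transition state of the methoxy member, 0.65, is smaller than that at the transition state of the chloro member, 0.79. Where does the step end? The reaction energy in electronic energy between the separate, relaxed molecules of the two sides at ωB97M-V/def2-TZVP//B3LYP-D3(BJ)/def2-SVP in the gas phase for the chloro member, -45.4 kcal/mol, is lower than that for the methoxy member, -41.4 kcal/mol. I take one look back at the barriers. The barrier in electronic energy above the separated molecules at B3LYP-D3(BJ)/def2-SVP in the gas phase for the methoxy member, 10.3 kcal/mol, is lower than that for the chloro member, 13.1 kcal/mol.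

And the C7-C3 distance at the transition state, does it go along with the barrier?

In this pair the lower barrier in electronic energy above the separated molecules at ωB97M-V/def2-TZVP//B3LYP-D3(BJ)/def2-SVP in the gas phase goes with the shorter C7-C3 distance at the transition state.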